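`CC(=O)[N-:5]/[N+:8](C)=[N:6]/C(F)F.C[C:1]#[CH:3]>>CC(=O)[N:5]1[N:8](C)[N:6](C(F)F)[C:1](C)=[CH:3]1`

`CC(=O)[N-:5]/[N+:8](C)=[N:6]/C(F)F.Br[C:1]#[CH:3]>>CC(=O)[N:5]1[N:8](C)[N:6](C(F)F)[C:1](Br)=[CH:3]1`

Taken from left to right as drawn, the one reaction is a 1,3-dipolar cycloaddition of an azimine to an alkyne and so is the other.

In the methyl member and the bromo member alike, the left-hand side holds the same azimine, a chain of the three nitrogen atoms N5, N8 and N6. N5 bears the acetyl group and a negative charge; N8 bears a methyl group and a positive charge and is double-bonded to N6, which bears the difluoromethyl group. Its partner on the left-hand side is a terminal alkyne with the triple bond C1-C3, and C3 carries hydrogen. The right-hand side of each member is one molecule with a five-membered ring of N5, N8, N6, C1 and C3, and it carries no formal charge. Two bonds form, N6-C1 and N5-C3. No bond between two atoms is gone outright: N6-N8 is double on the left-hand side and single on the right-hand side, and C1-C3 is triple on the left-hand side and double on the right-hand side. The changed group stands on C1. In the methyl member it is a methyl group, in the bromo member a bromine atom. On both sides of each reaction it is bonded directly to C1, an atom whose bonds change.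

Lower means more negative or less positive, and a lower member is named only where the two differ by more than 1.0 kcal/mol; the structures of reactants and products were optimised once, at B3LYP-D3(BJ)/def2-SVP, and their harmonic frequencies come from that level too; a reaction energy is, for both members, the difference between the separate, relaxed molecules of the two sides, left-hand side subtracted from right-hand side; the level B3LYP-D3(BJ)/def2-SVP and the gas phase are common to the four reaction energies; free energy is meant at 298.15 K, with each molecule as an ideal gas at 1 atm; where two molecules become one, the free motion of two is traded for vibration in one, and the entropy so lost puts the reaction energy in free energy above the electronic one.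

The methyl member has a reaction energy of -70.5 kcal/mol in electronic energy, the bromo member one of -74.1 kcal/mol; the difference comes to 3.6 kcal/mol, and the lower value belongs to the bromo member.

For the reaction energy in free energy the calculation returns -53.7 kcal/mol for the methyl member and -58.1 kcal/mol for the bromo member; the two differ by 4.4 kcal/mol, with the bromo member the lower.

On paper, the bromo member's reaction forwards and the methyl member's backwards add up to an exchange, whose energy is the bromo member's reaction energy less the methyl member's.

The step from electronic energy to free energy changes the reaction energy of the methyl member by +16.8 kcal/mol and that of the bromo member by +16.0 kcal/mol; the difference was -3.6 kcal/mol and becomes -4.4 kcal/mol: a change of 0.8 kcal/mol.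

From 377 reactions of this class 570 pairs were formed and counted: by size, reaction energies shift by 17.1 kcal/mol in the median and differences change by 0.7 kcal/mol; eight in ten differences change by no more than 1.3 kcal/mol; of 447 pairs with a lower member in electronic energy, that member is still the lower in free energy in 418, the other one in 1, and the call is too close in 28; this pair was itself counted.

If a further pair from the class is to be judged, the difference in electronic energy is kept as the estimate in free energy, with 1.3 kcal/mol either way covering eight cases out of ten; of the 447 ranked pairs the ranking survives in 418; for a single reaction energy the median shift is 17.1 kcal/mol, two times the difference's 0.7 kcal/mol or more; the counts compare one setting with the other and give no verdict on the harmonic treatment.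

This pair: a change of 0.8 kcal/mol in the difference, within the 1.3 kcal/mol that covers eight pairs in ten; in electronic energy as in free energy, the lower reaction energy belongs to the bromo member.

How often such an estimate holds was counted on some computed cases of the class; for further cases it may hold less often.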